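The ring of atoms in which the bonds change belongs to the saddle point of this reaction: `[CH2:7]=[CH:2][CH:6]=[O:5].CCO[CH:8]=[CH2:1]>>CCO[C@H:8]1[O:5][CH:6]=[CH:2][CH2:7][CH2:1]1`. The reactants are the aldehyde `[CH2:7]=[CH:2][CH:6]=[O:5]` and the ether `[CH2:1]=[CH:8]OCC`, and the product is `CCO[C@@H:8]1[CH2:1][CH2:7][CH:2]=[CH:6][O:5]1`. At the saddle point the reacting atoms form a ring of six, C7, C2, C6, O5, C8 and C1, and the shape is endo. Four of these atoms come from the aldehyde, where they stand in a chain: the methylene end C7, then C2, then the carbonyl carbon C6, then the carbonyl oxygen O5. The other two come from the ether: the methylene end C1 and the carbon C8, which carries the ethoxy group. Among these atoms the reactants as drawn hold three double bonds, C7-C2, C6-O5 and C1-C8, and the product holds one, C2-C6.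

The two ends of the chain give the new connections. C7 is joined to C1 and O5 is joined to C8, so the product closes a six-membered ring of five carbons and one oxygen. Two bonds form, both between the reactants. The double bond of the product stands on C6, the ring carbon attached to O5. C8 ends with two oxygens on it, the ring oxygen O5 and the oxygen of the ethoxy group, and C1 and C7 end as adjacent methylene groups. No bond of the ethoxy group stands among the changes. The drawn structures show what differs between the two ends of the step; they do not show when along the path each change occurs.

Energies are electronic, at B3LYP-D3(BJ)/def2-SVP; the barrier is counted from the complex of the two partners; each number in a solvent rests on single points at the gas-phase geometries and is set against the gas phase; 0.5 kcal/mol or less counts as about the same. For this step the calculation gives a barrier of 13.5 kcal/mol in the gas phase. In the conductor-like model acetonitrile lowers the barrier by 1.1 kcal/mol and toluene lowers it by 0.6 kcal/mol. In SMD acetonitrile lowers the barrier by 1.4 kcal/mol and toluene lowers it by 0.8 kcal/mol. Which of the two continuum models is used, the conductor-like one or SMD, moves the barrier by no more than 0.5 kcal/mol for either solvent. Charges are IAO charges. The labelled atoms are, as drawn, C7, C2, C6 and O5 of the aldehyde and C1 and C8 of the ether: C7-C1 forms, O5-C8 forms, C2-C6 rises to a double bond, C7-C2 drops to a single bond, C6-O5 drops to a single bond, and C1-C8 drops to a single bond. Signs aside, the labelled atoms bear about as much charge at the transition state as at the reactant end of the path. In every 100 steps computed alike whose labelled atoms bear about as much charge, signs aside, at the transition state, acetonitrile in the conductor-like model lowers the barrier in 54, raises it in 13 and leaves it about the same in 33: this step belongs to the 54 with the lower barrier; in SMD acetonitrile lowers this step's barrier.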